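`C[N-:8][N+:4]#[C:9]C(F)(F)F.CN(C)[C:7]#[N:1]`

Student: Which bonds change when these two molecules join, and how high is the climb between them?

Tutor: Start with the ring of five atoms in which the bonds change, N8, N4, C9, N1 and C7, and read it off the drawing: `C[N-:8][N+:4]#[C:9]C(F)(F)F.CN(C)[C:7]#[N:1]>>CN(C)[c:7]1[n:8](C)[n:4][c:9](C(F)(F)F)[n:1]1`. As drawn, from left to right, this step is a 1,3-dipolar cycloaddition of a nitrile imine to a nitrile. Partner A is `C[N-:8][N+:4]#[C:9]C(F)(F)F`, which bears N4, N8 and C9, and partner B is `CN(C)[C:7]#[N:1]`, which bears N1 and C7. Two bonds must form, C9-N1 and N8-C7, and each joins an atom of partner A to an atom of partner B. A methyl group stands on N8, the trifluoromethyl group on C9 and the dimethylamino group on C7, while N1 and N4 carry no group. Do the two new bonds grow in step, or does one of them come first?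

By bond order is meant the Wiberg bond order in the IAO basis, by charge the IAO charge, at B3LYP-D3(BJ)/def2-SVP. Look at the saddle point, which has lengths of 1.93 Å for C9-N1 and 2.93 Å for N8-C7 at the transition state. Here the bond order of C9-N1 at the transition state, 0.36, is larger than that of N8-C7, 0.06. How far has each new bond come? C9-N1 has made 27% of its change in bond order at the transition state, and N8-C7 has made 5% of its change in bond order. Within the old framework, the same structure has an N4-N8 bond order of 1.51, a C9-N4 bond order of 1.87 and an N1-C7 bond order of 2.52. As for the sequence, along the path N8-C7 lags behind C9-N1. The path runs in two stages through a single transition state, with no minimum between them. Where does this point lie between the two ends? The saddle point is early.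

Which partner gives electrons to the other? Partner B has given up 0.19 e of charge at the transition state, and partner A has taken up 0.19 e of charge at the transition state.

Now the energies: what follows is electronic energy at PBE0-D3(BJ)/def2-SVP on geometries from B3LYP-D3(BJ)/def2-SVP in the gas phase wherever nothing else is named, with each barrier counted from the complex of the two partners. How high is the climb, then? The calculation gives a barrier in electronic energy above the complex of the two partners at PBE0-D3(BJ)/def2-SVP//B3LYP-D3(BJ)/def2-SVP in the gas phase that comes to 7.8 kcal/mol. What does it cost to bend each partner into its shape at the saddle point? The electronic distortion energy of partner B at B3LYP-D3(BJ)/def2-SVP in the gas phase, 1.0 kcal/mol, is smaller than that of partner A, 14.8 kcal/mol. And where does the step end? Its end brings a reaction energy in electronic energy between the minima at the two ends of the path at PBE0-D3(BJ)/def2-SVP//B3LYP-D3(BJ)/def2-SVP in the gas phase that comes to -94.7 kcal/mol. PBE0-D3(BJ)/def2-SVP puts this step's reaction energy too low: on the same geometries ωB97M-V/def2-TZVP gives -88.8 kcal/mol.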